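Reading the drawing: `O1C(C(=O)N(c2cc(c(cc2F)Cl)SC[C:8]#[CH:7])C1=O)=C(C)C.C1([N:1]=[N+:9]=[N-:2])CCCCC1>>O1C(=C(C)C)C(=O)N(C1=O)c1c(cc(c(SC[c:8]2[n:2][n:9][n:1](C3CCCCC3)[cH:7]2)c1)Cl)F`. C7 is the terminal alkyne carbon and bears only its hydrogen. C8 bears a methylene group, and that methylene is bonded to the sulfur of the aryl thioether. On the azide, N1 bears the cyclohexyl ring, N9 is the central nitrogen and N2 is the terminal nitrogen. C7-N1 and C8-N2 are the bonds that form. The product carries a five-membered triazole ring.

In kind, the step is a cycloaddition of an azide to a terminal alkyne that gives the 1,4-triazole.

The forecaster was given the drawings, the changing bonds, the method and the questions, but no number. The forecaster judged the alkyne essentially unactivated and it thought the rings too remote to polarise the triple bond much. It reasoned that the cost would come mainly from distorting both partners. The forecaster expected the azide to bend from linear, and it expected the alkyne to bend at both carbons. So the forecaster expected a barrier typical of simple azide and alkyne pairs. It reasoned that partly lost contact between the azide and the large aromatic substrate at the saddle point would add a little. The forecaster thought N1 carried the larger coefficient in the azide's high-lying occupied orbital. It expected N1 to attack the terminal carbon C7 and it expected this bond to be the more advanced. The forecaster expected C8-N2 to be the less advanced bond, since it judged C8 more encumbered by the methylene group. The neural network potential OrbMol v2 yielded both energies and geometries. The potential was built to copy ωB97M-V/def2-TZVPD. Geometries and energies both include a correction from a small network trained on related steps at the potential's target DFT level.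

Now the saddle point itself. C7-N1 at the transition state, 2.14 Å, and C8-N2, 2.16 Å, are about the same. On the bond to the terminal carbon, the blind forecast of 2.05 Å for C7-N1 at the saddle point is 0.09 Å shorter than the calculated value. The guess of 2.25 Å for C8-N2 is 0.09 Å longer than the calculated value. Set beside these, the new bonds show C7-N1 at 1.35 Å at the path's end and C8-N2 at 1.36 Å at the end of the path.

How far have the bonds changed? Bond orders (Wiberg) and charges are those of GFN2-xTB. The saddle point carries a bond order of 0.25 for C7-N1 at the saddle and a bond order of 0.25 for C8-N2. The partners' own bonds show a bond order of 2.58 for C7-C8, a bond order of 1.50 for N1-N9 and a bond order of 2.06 for N9-N2.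

Now the energy. Gas-phase electronic energy is meant, measured from the complex of the two partners. The climb comes out as a 25.1 kcal/mol barrier. The blind guess of 21.0 kcal/mol for the barrier lies 4.1 kcal/mol under the calculated value. For the whole step the calculation yields a -68.8 kcal/mol reaction energy, from start to end of the path. A single conformer and arrangement of the partners was followed, and a lower one is not ruled out.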